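`[CH:7]#[N+:4][NH-:2].O=C1C=CC(=O)N1C[CH:9]=[CH2:3]`

How far along its path does the saddle point of this step lie, how does that go with the reaction energy, and where does the step stand among its like?

The ring of atoms in which the bonds change holds five atoms at the saddle point, C7, N4, N2, C3 and C9 in that order around it, and the step as drawn is `[CH:7]#[N+:4][NH-:2].O=C1C=CC(=O)N1C[CH:9]=[CH2:3]>>O=C1C=CC(=O)N1C[C@@H:9]1[CH:7]=[N:4][NH:2][CH2:3]1`.

The step drawn here, read from left to right, is a 1,3-dipolar cycloaddition of a nitrile imine to an alkene.

The partner that brings three of these atoms is `[CH:7]#[N+:4][NH-:2]`. Its carbon C7 carries one hydrogen and is drawn with a triple bond to N4. N4 carries the formal positive charge and has a single bond to N2, and N2 carries the formal negative charge and one hydrogen. These two hydrogens are the only substituents on this molecule.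

The other partner, `[CH2:3]=[CH:9]CN1C(=O)C=CC1=O`, brings the remaining two atoms, C9 and C3, joined by a double bond. C3 is the terminal carbon and carries two hydrogens. C9 carries one hydrogen and a methylene group, and that methylene group links C9 to the nitrogen of a maleimide ring. This ring has five atoms: the nitrogen, a carbonyl carbon on either side of it, and two carbons joined by a double bond of their own. That ring double bond carries no label and is drawn unchanged in the product.

Now the bonds. Two bonds form: C7-C9 joins the carbon end of the three-atom unit to the inner alkene carbon, and N2-C3 joins its nitrogen end to the terminal alkene carbon. C9-C3 drops to a single bond, and C7-N4 drops to a double bond. N4-N2 is drawn single on both sides. No bond is drawn as breaking.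

The product is `O=C1C=CC(=O)N1C[C@@H:9]1[CH:7]=[N:4][NH:2][CH2:3]1`, and it carries no formal charges. In it C7, N4, N2, C3 and C9 are closed into a ring. C7 has kept its hydrogen and has a double bond to N4, N2 has kept its hydrogen, and C3 is a methylene group of the ring. C9 is a stereocentre drawn with one configuration, and it bears one hydrogen and the methylene group that leads to the maleimide nitrogen.

Energies are electronic, at B3LYP-D3(BJ)/def2-SVP in the gas phase, counted from the complex of the two partners; how far a bond has come means the share made of its change in Wiberg bond order between the path's two ends. This step's barrier is 9.4 kcal/mol and its reaction energy -59.4 kcal/mol. The saddle point in numbers: C7-C9 2.34 Å (bond order 0.26) and N2-C3 2.36 Å (bond order 0.25). On the mean the two forming bonds have come 25% of their way at the saddle point; the 273 steps of its class computed alike show a median of 23%, eight of ten between 19% and 26%: this step lies at the upper edge of that span. Of these steps the half with a reaction energy of -56.0 kcal/mol or under has its saddle points at a median of 22%, the other half at 25%: in this class the bonds have come less far at the saddle points of the more downhill steps; this step is of the more downhill half. From class to class: of the 87 classes computed alike, the third whose median reaction energies are the most downhill (-107.9 kcal/mol to -31.5 kcal/mol) has its classes' saddle points at a median of 27%, the middle third 39%, the third at the uphill end (-9.5 kcal/mol to +39.7 kcal/mol) 51%; this step's class, at -56.0 kcal/mol, is of the first third; for related steps textbooks know this direction, the more downhill the earlier the saddle point, as the Hammond postulate.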